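Methyl member: `CO[C:9]([O:5][C@H:1](C)[CH:7]=[CH2:2])=[CH2:4]>>CO[C:9](=[O:5])[CH2:4][CH2:2]/[CH:7]=[CH:1]\C`. Chloro member: `CO[C:9]([O:5][C@H:1](Cl)[CH:7]=[CH2:2])=[CH2:4]>>CO[C:9](=[O:5])[CH2:4][CH2:2]/[CH:7]=[CH:1]\Cl`. As drawn, from left to right, either reaction is a Claisen-type [3,3]-sigmatropic rearrangement of an allyl vinyl or allyl aryl ether, sulfide or amine.

Same in both: an allyl unit of C1, C7 and C2, with a double bond between C7 and C2, is tied through C1 to O5. O5 is also bonded to C9, which carries a methoxy group and a double bond to the methylene end C4. In both reactions C4-C2 forms and O5-C1 breaks. C9-O5 and C1-C7 each rise to a double bond; C4-C9 and C7-C2 each drop to a single bond. One group differs: the methyl member has a methyl group on C1, and the chloro member has a chlorine there. That group sits directly on a reacting atom, the carbon that loses its bond to O5. Both products are methyl esters, with C9 as the carbonyl carbon and O5 as its oxygen. From C9 runs the chain C4, C2, C7, C1, ending in a double bond between C7 and C1. The group stays on C1, drawn cis to C2.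

The two barriers have one kind of zero: the reactant at its lowest located minimum; the kind of energy and the medium stay the same throughout: electronic energy, in the gas phase; a gap is called only where it is larger than 1.0 kcal/mol; the energies at both levels rest on the geometries optimised at B3LYP-D3(BJ)/def2-SVP. At B3LYP-D3(BJ)/def2-SVP one finds a barrier of 21.2 kcal/mol for the methyl member and of 25.8 kcal/mol for the chloro member: the two lie 4.6 kcal/mol apart, and the methyl member has the lower barrier. The methyl member comes to a barrier of 27.1 kcal/mol at ωB97M-V/def2-TZVP, the chloro member to one of 30.9 kcal/mol; between the two lies a gap of 3.8 kcal/mol, the methyl member being the lower. With the change of level the methyl member's barrier moves by +5.9 kcal/mol and the chloro member's by +5.1 kcal/mol; with its sign, as the chloro member's barrier less the methyl member's, the gap reads +4.6 kcal/mol and then +3.8 kcal/mol: a move of 0.8 kcal/mol. Across 1,459 counted pairs of 1,490 reactions in this class, the same change of level moves a barrier by 6.2 kcal/mol in the median and a pair's gap by 0.5 kcal/mol, sizes without sign; eight of ten gaps move by 1.1 kcal/mol or less; 841 of the pairs have a gap that is called at B3LYP-D3(BJ)/def2-SVP: at ωB97M-V/def2-TZVP the order is kept in 701 of these, turned round in 2 and too close to call in 138; this pair is among those counted. Where a further pair of the class comes in, the estimate of the gap at ωB97M-V/def2-TZVP is the gap at B3LYP-D3(BJ)/def2-SVP, to within 1.1 kcal/mol in eight cases of ten; the barriers themselves move at least twice as far: 6.2 kcal/mol in the median against 0.5 kcal/mol; how true either level is lies outside these numbers. The gap of this pair moves by 0.8 kcal/mol, which lies within the 1.1 kcal/mol of eight in ten; the pair's order holds: the methyl member has the lower barrier at B3LYP-D3(BJ)/def2-SVP and at ωB97M-V/def2-TZVP.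

How often such an estimate holds was counted on some computed cases of the class; for further cases it may hold less often.

The members are compared by their boat transition states, and the chair ones are left out.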